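Look at the two reactants as drawn before anything else. The amino member is `C=[C:3](N)[C:9](=C)/[C:2](O)=[N:1]\C` and the hydroxy member is `C=[C:3](O)[C:9](=C)/[C:2](O)=[N:1]\C`. In both, C3 is a vinyl carbon with its own methylene end, bonded to C9; C9 bears a second methylene end and is bonded to C2; C2 bears a hydroxy group and is doubly bonded to N1, which bears a methyl group. What differs? Only the group on C3, an amino group in one and a hydroxy group in the other. Where does it sit? Directly on an atom that both gains and loses a bond.

Written out for the amino member, the step is `C=[C:9]([C:3](=C)N)/[C:2](O)=[N:1]\C>>C=[C:9]=[C:2](O)[N:1](C)[C:3](=C)N`. C3-N1 forms and C9-C3 breaks. In the product C9 is the middle carbon of an allene, and N1 is singly bonded to C2, C3 and its methyl group. The four reacting atoms N1, C2, C9 and C3 make a ring of four at the saddle point.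

What would you expect from the structures alone? The forecaster pictured the migrating carbon as short of electrons at the transition state. It reasoned that a group pushing electron density into that carbon should stabilise the transition state. The forecaster judged the nitrogen lone pair to be the stronger donor of the two, so the amino member was expected to have the lower barrier. The forecaster thought the products alike in character, so the gap should be clearly beyond small substituent noise.

Now you need energies, and a convention for them: barriers are counted from the reactant as the data set optimised it on its own; unless something else is named they are given in electronic energy, in the gas phase, at B3LYP-D3/TZVP. The energies are the RGD1 data set's own, at B3LYP-D3/TZVP; the set assigned each saddle point to its reaction with a trained classifier and reports no path followed from any of them at a DFT level; bond orders and charges are ours, at B3LYP-D3(BJ)/def2-SVP on the data set's geometries. How do the two barriers stand? The calculation gives that the barrier in electronic energy at B3LYP-D3/TZVP in the gas phase (above the reactant as the data set optimised it on its own) of the hydroxy member lies 1.6 kcal/mol above that of the amino member. On which member it is: the blind forecast that the amino member would have the lower barrier holds: the barrier in electronic energy at B3LYP-D3/TZVP in the gas phase (above the reactant as the data set optimised it on its own) for the amino member, 76.4 kcal/mol, is lower than that for the hydroxy member, 78.0 kcal/mol. On the size of the gap: the blind forecast of 4.0 kcal/mol for the gap by which the amino member would lie below the other, both barriers taken in electronic energy at B3LYP-D3/TZVP in the gas phase (above the reactant as the data set optimised it on its own), came out 2.4 kcal/mol too large.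

Next, the two saddle points side by side. A word on the quantities: the bond orders are of Wiberg's kind, in the IAO basis and the charges are IAO charges, at B3LYP-D3(BJ)/def2-SVP on the data set's geometries. The varied group stands on C3, and you ask about its two changing bonds. The calculation finds that at the transition state of the amino member, C3-N1 is further along than C9-C3, and C3-N1 is further along than C3-C9 at the transition state of the hydroxy member. What charge sits on the migrating carbon? The calculation gives that the charge on C3 at the transition state of the amino member, 0.24 e, is more negative than that at the transition state of the hydroxy member, 0.31 e. On the carbon that it leaves, the charge on C9 at the transition state of the hydroxy member, -0.14 e, is more positive than that at the transition state of the amino member, -0.17 e. For the rest, the two members are about the same in the mean share of their change in bond order that the two forming and breaking bonds have made, the charge on N1 and the synchronicity, all at the transition state. And the product side of each member? The calculation gives that the reaction energy in electronic energy at B3LYP-D3/TZVP in the gas phase (between the molecules of the two sides, each as the data set optimised it on its own) for the amino member, 30.5 kcal/mol, is higher than that for the hydroxy member, 28.8 kcal/mol.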